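We begin at the board with what the forecaster could see, and that is the drawing and the list of bonds that change. It could see no number from any calculation. Let us put the step up as drawn: `C[N+:7](=[CH2:9])[CH2-:5].C/[CH:8]=[CH:1]\C1CCC1>>C[N:7]1[CH2:9][C@H:8](C)[C@H:1](C2CCC2)[CH2:5]1`. As drawn, from left to right, this step is a 1,3-dipolar cycloaddition of an azomethine ylide to an alkene. Partner A is `[CH2:9]=[N+:7]([CH2-:5])C`, which bears C5, N7 and C9, and partner B is `C/[CH:8]=[CH:1]\C1CCC1`, which bears C1 and C8.

Reading the drawing, we find N7 carrying a methyl group and joined to the two carbon ends, C5 and C9. The drawing puts a positive charge on N7 and a negative one on C5. In partner B, C8 bears a methyl group and C1 bears the cyclobutyl ring, and a double bond joins these two carbons. C9-C8 and C5-C1 form, a five-membered ring closes, and C8-C1 and C9-N7 drop to single bonds.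

The forecaster reasoned that a ylide with no stabilizing acceptor on either end would be a high-lying and strongly nucleophilic dipole. It judged the alkene unactivated and expected a poor orbital match. It thought that distortion of the two partners would set the barrier. It expected an entropic cost for bringing two fragments together as well. The forecaster concluded that these costs would fix its figure for the barrier above the complex. The forecaster reasoned that the cyclobutyl group on C1 would keep C5-C1 the longer of the two forming bonds, and it expected C9-C8 to form somewhat more tightly. The forecaster reasoned from the unactivated alkene to a transition state central in its development.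

Now we open the calculation. The path has a single stage, and the saddle point has a single imaginary frequency of 293i cm-1. How wide apart are the atoms of the new bonds at that point? On one side of the forming ring we find a C9-C8 distance of 2.46 Å at the transition state. The forecast of 2.22 Å for C9-C8 proved 0.24 Å too short. On the other side stands a C5-C1 distance of 2.50 Å; the forecast of 2.30 Å for C5-C1 proved 0.20 Å too short. For scale, the ring has a C9-C8 distance of 1.56 Å at the product end of the path and a C5-C1 distance of 1.56 Å.

Now we ask how high the climb is. Unless something else is named, barriers are counted from the complex of the two partners and given in free energy (low modes after Grimme, 1 M), in the gas phase, at ωB97M-V/def2-TZVP//B3LYP-D3(BJ)/def2-SVP. The path computed for this step runs through the endo saddle point, though the exo one is lower in energy. Level after level on the same structures (the saddle point and the minima on both sides, from B3LYP-D3(BJ)/def2-SVP), the barrier in free energy (low modes after Grimme, 1 M) above the complex of the two partners in the gas phase reads 6.5 kcal/mol at B3LYP-D3(BJ)/def2-SVP, 5.9 kcal/mol at B3LYP-D3(BJ)/6-31G(d), 8.1 kcal/mol at M06-2X/6-311+G(d,p), 8.9 kcal/mol at ωB97X-D/6-311+G(d,p) and 8.6 kcal/mol at ωB97M-V/def2-TZVP. The blind forecast of 19.0 kcal/mol for the barrier in free energy (low modes after Grimme, 1 M) above the complex of the two partners at ωB97M-V/def2-TZVP//B3LYP-D3(BJ)/def2-SVP in the gas phase proved 10.4 kcal/mol too high. Across the whole step, the calculation arrives at a reaction energy that comes to -54.6 kcal/mol between the minima at the two ends of the path, in free energy (low modes after Grimme, 1 M) at ωB97M-V/def2-TZVP//B3LYP-D3(BJ)/def2-SVP in the gas phase.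

What do the partners pay to reach that shape? The electronic distortion energy of partner A at B3LYP-D3(BJ)/def2-SVP in the gas phase, 5.8 kcal/mol, and that of partner B, 5.7 kcal/mol, are about the same. Against that cost stands an electronic interaction energy of -13.6 kcal/mol between the two distorted partners at the transition state at B3LYP-D3(BJ)/def2-SVP in the gas phase. Let us look next at the frontier orbitals of the separate partners. The gap from the HOMO of partner A to the LUMO of partner B at B3LYP-D3(BJ)/def2-SVP, 4.7 eV, is smaller than the gap from the HOMO of partner B to the LUMO of partner A at B3LYP-D3(BJ)/def2-SVP, 6.5 eV.

Which way does charge move? The charges are IAO charges and the bond orders are of Wiberg's kind, in the IAO basis, at B3LYP-D3(BJ)/def2-SVP. Partner A has given up 0.12 e of charge at the transition state, and partner B has taken up 0.12 e of charge at the transition state.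

How far have the bonds come at the saddle point? The forming bonds stand at a C9-C8 bond order of 0.26 at the transition state and a C5-C1 bond order of 0.25. The old bonds of the partners carry a C8-C1 bond order of 1.63, a C9-N7 bond order of 1.33 and an N7-C5 bond order of 1.33. On average the two forming bonds stand at 25% of their change in bond order, and at the transition state, C9-C8 and C5-C1 are about equally far along. The blind forecast that the transition state would be central does not hold: the saddle point is early.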